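`N#[C:10][c:12]1cn[n:9](-[c:2]2[cH:5]c(Cl)cc[cH:8]2)[c:3]1-[n:1]1[c:4]([CH3:7])cc[c:6]1[CH3:11]`

The central ring here is a pyrazole, and it holds a pyrrole ring through the N1-C3 bond and a chlorophenyl ring through the N9-C2 bond: `N#[C:10][c:12]1cn[n:9](-[c:2]2[cH:5]c(Cl)cc[cH:8]2)[c:3]1-[n:1]1[c:4]([CH3:7])cc[c:6]1[CH3:11]`. You asked what happens when the pyrrole ring spins about N1-C3, and the answer starts with that bond. No bond forms or breaks: this is a biaryl-type turn through the plane. The pyrrole ring has N1 on the axis, with C4 and C6 flanking it. On the pyrazole side, the axis atom C3 is flanked by C12 and N9. The origin of both energies and geometries is OrbMol v2 (a neural network potential).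

Now read the neighbourhood of the axis. Next to the axis, C12 bears a cyano group, N9 bears an aryl ring, C4 bears a methyl group and C6 bears a methyl group. The chlorine sits on the aryl ring at the carbon beside C5, away from the axis.

The drawing leaves several things open. To go through the plane, each methyl group has to pass a neighbour on the pyrazole ring. Which methyl group passes which neighbour? How far do the ring planes swing? Where do the atoms come nearest? Does the angle at the junction give way? Does the aryl ring stay still during all this?

Take the shape first. At the top C4 faces N9 and C6 faces C12. The angle between the two ring planes is about 70° at the outset, 13° at the top and about 70° at the finish. At the top the dihedral angle C4-N1-C3-C12 comes to 166°. The potential was fitted to ωB97M-V/def2-TZVPD.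

Before the contacts, check the labels. H7 sits on the methyl group of C4 and H11 on the methyl group of C6, C5 is the aryl ring carbon bonded to C2, and C10 is the carbon of the cyano group. Where C4 passes N9, the nearest approach is H7···C5 at 2.49 Å. On the edge where C6 faces C12, the closest contact at the top is H11···C10 at 2.43 Å. At the outset the angle C4-N1-C3 is 125°, at the top 129°, at the finish 125°. N9-C2 turns as well on the way.

That leaves the energies, the last thing to read. The scale is gas-phase electronic energy, from the first minimum. The pyrrole ring climbs over a 32.0 kcal/mol barrier on its way to the top. The barrier rests on one starting conformer. The end lies at 0.1 kcal/mol against the start, which counts as level. A turn in the opposite sense is equivalent in the drawing, as one ring is symmetric about the axis, and was not computed.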